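Question: how high is the barrier of the step `C#[C:6][C:9](=O)[N:5](C)[C:2](=O)O>>C[N:5]=[C:9]=O.C#[C:6][C:2](=O)O` at each level of theory applied to one set of optimised geometries, and what is the reaction energy at each?

Answer: at the saddle point of this step, the reacting atoms C2, C6, C9 and N5 form a ring of four atoms. In the reactant `C#[C:6][C:9](=O)[N:5](C)[C:2](=O)O`, N5 carries a methyl group and is bonded to two carbonyl carbons: C9, which bears the alkyne through C6, and C2, the carbon of the carboxylic acid group. In the same step C2-C6 forms, C9-C6 breaks, N5-C2 breaks and N5-C9 rises to a double bond. C6 ends bonded to C2. The two products are `CN=C=O` and `C#CC(=O)O`.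

The saddle point and the minima on both sides were optimised at B3LYP-D3(BJ)/def2-SVP in the gas phase. Every other level is a single point on those structures. Three questions are open. How high is the barrier at the geometry's own level? What do the single points give? How large is each shift against the geometry's own level?

The level is B3LYP-D3(BJ)/def2-SVP in the gas phase and the energies are given in electronic energy, unless something else is named; a barrier is counted from the minimum at the reactant end of the path. For this step the calculation finds a 73.7 kcal/mol barrier in electronic energy above the minimum at the reactant end of the path at B3LYP-D3(BJ)/def2-SVP in the gas phase. The single point on the same basis set gives a 73.4 kcal/mol barrier in electronic energy above the minimum at the reactant end of the path at B3LYP/def2-SVP//B3LYP-D3(BJ)/def2-SVP in the gas phase. The two remaining single points share a basis set of their own. One of them yields a 75.7 kcal/mol barrier in electronic energy above the minimum at the reactant end of the path at M06-2X/def2-TZVP//B3LYP-D3(BJ)/def2-SVP in the gas phase. The other yields a 74.7 kcal/mol barrier in electronic energy above the minimum at the reactant end of the path at ωB97M-V/def2-TZVP//B3LYP-D3(BJ)/def2-SVP in the gas phase.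

The two ends of the path have an energy gap of their own, and the four levels are taken in the same order. The optimised structures carry a 14.7 kcal/mol reaction energy in electronic energy between the minima at the two ends of the path at B3LYP-D3(BJ)/def2-SVP in the gas phase. Next comes a 13.4 kcal/mol reaction energy in electronic energy between the minima at the two ends of the path at B3LYP/def2-SVP//B3LYP-D3(BJ)/def2-SVP in the gas phase. The pair on the shared basis set gives a 13.3 kcal/mol reaction energy in electronic energy between the minima at the two ends of the path at M06-2X/def2-TZVP//B3LYP-D3(BJ)/def2-SVP in the gas phase and a 13.8 kcal/mol reaction energy in electronic energy between the minima at the two ends of the path at ωB97M-V/def2-TZVP//B3LYP-D3(BJ)/def2-SVP in the gas phase.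

That leaves the shifts of the barrier, level by level. For the single point on the same basis set, in electronic energy in the gas phase, the change from B3LYP-D3(BJ)/def2-SVP to B3LYP/def2-SVP//B3LYP-D3(BJ)/def2-SVP moves the barrier, counted from the minimum at the reactant end of the path, by 0.4 kcal/mol, which counts as about the same. For the next level, in electronic energy in the gas phase, the change from B3LYP-D3(BJ)/def2-SVP to M06-2X/def2-TZVP//B3LYP-D3(BJ)/def2-SVP raises the barrier, counted from the minimum at the reactant end of the path, by 2.0 kcal/mol. For the remaining level, in electronic energy in the gas phase, the change from B3LYP-D3(BJ)/def2-SVP to ωB97M-V/def2-TZVP//B3LYP-D3(BJ)/def2-SVP moves the barrier, counted from the minimum at the reactant end of the path, by 0.9 kcal/mol, which counts as about the same.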